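In `Br[C:4]([CH:7]=[CH2:1])=[CH2:9].C[C:6](C1CC1)=[S:2]>>C[C@@:6]1(C2CC2)[CH2:9][C:4](Br)=[CH:7][CH2:1][S:2]1`, the bromine stands on C4, directly next to the methylene end C9, and the other methylene end, C1, is attached to C7, which bears only hydrogen. The thiocarbonyl carbon C6 carries a methyl and a cyclopropyl group, and S2 carries no substituent. The step drawn here, read from left to right, is a hetero-Diels-Alder reaction of a diene with a thiocarbonyl compound. Two bonds form: C9-C6 is a new carbon-carbon bond and C1-S2 is a new carbon-sulfur bond. The C6-S2 bond drops to a single bond, C9-C4 and C7-C1 drop to single bonds, and C4-C7 rises to a double bond. The product is a six-membered ring of C6, C9, C4, C7, C1 and S2, with the bromine on C4. At the saddle point the reacting atoms form a ring of six atoms, and the arrangement is exo, with cyclopropyl as the reference group. The saddle point and the minima on both sides were optimised at B3LYP-D3(BJ)/def2-SVP; every other level here is a single point on those geometries. How high is the barrier at the geometry's own level, what reaction energy belongs to it, and how far do both numbers differ from one level to another?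

The level is B3LYP-D3(BJ)/def2-SVP in the gas phase, the energies are given in electronic energy and a barrier is counted from the separated molecules, unless something else is named. The geometry's own level yields a barrier that comes to 8.0 kcal/mol above the separated molecules, in electronic energy at B3LYP-D3(BJ)/def2-SVP in the gas phase. For the step as a whole the calculation has a reaction energy of -34.1 kcal/mol between the separate, relaxed molecules of the two sides, in electronic energy at B3LYP-D3(BJ)/def2-SVP in the gas phase. What does the dispersion term do to the barrier? The first single point has this term removed and gives a barrier that comes to 19.2 kcal/mol above the separated molecules, in electronic energy at B3LYP/def2-SVP//B3LYP-D3(BJ)/def2-SVP in the gas phase. Its counterpart for the whole step is a reaction energy of -24.1 kcal/mol between the separate, relaxed molecules of the two sides, in electronic energy at B3LYP/def2-SVP//B3LYP-D3(BJ)/def2-SVP in the gas phase. At B3LYP-D3(BJ)/def2-SVP, in electronic energy, the D3(BJ) dispersion term lowers the barrier, counted from the separated molecules, by 11.2 kcal/mol. Next comes a change of basis set alone, which yields a barrier that comes to 8.4 kcal/mol above the separated molecules, in electronic energy at B3LYP-D3(BJ)/6-31G(d)//B3LYP-D3(BJ)/def2-SVP in the gas phase. Beside this barrier stands a reaction energy of -33.4 kcal/mol between the separate, relaxed molecules of the two sides, in electronic energy at B3LYP-D3(BJ)/6-31G(d)//B3LYP-D3(BJ)/def2-SVP in the gas phase. With B3LYP-D3(BJ)/def2-SVP as the reference, B3LYP-D3(BJ)/6-31G(d)//B3LYP-D3(BJ)/def2-SVP moves the barrier, counted from the separated molecules, by no more than 0.4 kcal/mol, in electronic energy in the gas phase: the two values count as about the same. Three further levels use other functionals. One of them gives a barrier that comes to 14.2 kcal/mol above the separated molecules, in electronic energy at M06-2X/def2-TZVP//B3LYP-D3(BJ)/def2-SVP in the gas phase. The whole step there shows a reaction energy of -34.9 kcal/mol between the separate, relaxed molecules of the two sides, in electronic energy at M06-2X/def2-TZVP//B3LYP-D3(BJ)/def2-SVP in the gas phase. With B3LYP-D3(BJ)/def2-SVP as the reference, M06-2X/def2-TZVP//B3LYP-D3(BJ)/def2-SVP gives a barrier, counted from the separated molecules, that is 6.2 kcal/mol higher, in electronic energy in the gas phase. A second yields a barrier that comes to 14.8 kcal/mol above the separated molecules, in electronic energy at ωB97M-V/def2-TZVP//B3LYP-D3(BJ)/def2-SVP in the gas phase. With it goes a reaction energy of -36.9 kcal/mol between the separate, relaxed molecules of the two sides, in electronic energy at ωB97M-V/def2-TZVP//B3LYP-D3(BJ)/def2-SVP in the gas phase. With B3LYP-D3(BJ)/def2-SVP as the reference, ωB97M-V/def2-TZVP//B3LYP-D3(BJ)/def2-SVP gives a barrier, counted from the separated molecules, that is 6.8 kcal/mol higher, in electronic energy in the gas phase. The third has a barrier that comes to 13.0 kcal/mol above the separated molecules, in electronic energy at ωB97X-D/def2-SVP//B3LYP-D3(BJ)/def2-SVP in the gas phase. For the whole step it has a reaction energy of -40.2 kcal/mol between the separate, relaxed molecules of the two sides, in electronic energy at ωB97X-D/def2-SVP//B3LYP-D3(BJ)/def2-SVP in the gas phase. With B3LYP-D3(BJ)/def2-SVP as the reference, ωB97X-D/def2-SVP//B3LYP-D3(BJ)/def2-SVP gives a barrier, counted from the separated molecules, that is 5.0 kcal/mol higher, in electronic energy in the gas phase.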